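The two reactants are `C/[CH:9]=[O+:5]/[O-:1]` and `CC(C)(C)[CH:3]=[O:4]`, and partner A is `C/[CH:9]=[O+:5]/[O-:1]`, which bears O1, O5 and C9, and partner B is `CC(C)(C)[CH:3]=[O:4]`, which bears C3 and O4. As drawn, O1 carries the formal negative charge and O5 the positive one. C9 bears a methyl group and a hydrogen. C3 is the aldehyde carbon, doubly bonded to O4 and attached to a tert-butyl group. The product `C[C@@H:9]1[O:5][O:1][C@@H:3](C(C)(C)C)[O:4]1` is a ring of five atoms, three of them oxygen. To reach it, C9-O4 forms and O1-C3 forms, while C9-O5 drops to a single bond and O4-C3 drops to a single bond.

From the structures alone, the forecaster reasoned that the anionic O1 would be a strong nucleophile toward an electrophilic C3. It thought that C9 and O4 would be a weaker pairing, so that their bond should trail. The forecaster therefore expected an uneven saddle point, with O1 close to C3 and with C9 still distant from O4. On the energy, the forecaster judged the addition to be intrinsically easy. It reasoned that the methyl group on C9 would temper the dipole and that the tert-butyl group would hamper the approach of O1, so a positive barrier was expected.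

In the optimised saddle point the reacting atoms form a ring of five atoms, and C9-O4 at the transition state, 2.28 Å, is longer than O1-C3, 2.21 Å. For the carbon end of partner A, the blind forecast of 2.45 Å for C9-O4 at the transition state was 0.17 Å too long. The forecast of 2.02 Å for O1-C3 was 0.19 Å too short.

How far has each new bond come at this geometry? Here bond orders are Wiberg bond orders in the IAO basis and charges are IAO charges, at B3LYP-D3(BJ)/def2-SVP. On that scale C9-O4 stands at 3% of its change in bond order at the transition state, and O1-C3 stands at 4% of its change in bond order. As to which bond is further on, the blind forecast that O1-C3 would be further along than C9-O4 at the transition state does not hold: O1-C3 and C9-O4 are about equally far along at the transition state. In position along the path, this is an early transition state.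

What remains is the height of the saddle point. For the energies, the level is ωB97M-V/def2-TZVP//B3LYP-D3(BJ)/def2-SVP in the gas phase and the energies are given in electronic energy, unless something else is named; a barrier is counted from the separated molecules. The calculation finds a -13.3 kcal/mol barrier in electronic energy above the separated molecules at ωB97M-V/def2-TZVP//B3LYP-D3(BJ)/def2-SVP in the gas phase. What does each partner pay to reach its shape, and what is returned? In the decomposition, the 2.5 kcal/mol of electronic energy to distort partner A, the 3.3 kcal/mol of electronic energy to distort partner B and the electronic interaction energy of -20.5 kcal/mol between them add up to the barrier of -14.7 kcal/mol in electronic energy above the separated molecules at B3LYP-D3(BJ)/def2-SVP in the gas phase. The step ends with a reaction energy in electronic energy between the separate, relaxed molecules of the two sides at ωB97M-V/def2-TZVP//B3LYP-D3(BJ)/def2-SVP in the gas phase that comes to -58.5 kcal/mol. Regarding the height itself, the blind forecast of 4.0 kcal/mol for the barrier in electronic energy above the separated molecules at ωB97M-V/def2-TZVP//B3LYP-D3(BJ)/def2-SVP in the gas phase was 17.3 kcal/mol too high.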